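The drawing comes first: `CO[C:6]1=[CH:1][O:2][C:9]1(C)C>>CO[C:6]([CH:1]=[O:2])=[C:9](C)C`. C6 carries a methoxy group, C9 carries two methyl groups, and C1 carries a single hydrogen. O2 is the ring oxygen, bonded to C1 and to C9. The step drawn here, read from left to right, is a four-electron ring opening of a 2H-oxete.

The starting material, `CO[C:6]1=[CH:1][O:2][C:9]1(C)C`, is a four-membered ring with one oxygen in it. Going round that ring from the oxygen, the atoms are O2, C1, C6 and C9, and C9 is bonded back to O2. The one double bond of the ring is C1-C6, so C1 and C6 are both alkene carbons. C9 is a saturated carbon with no hydrogen on it: its four bonds go to O2, to C6 and to the two methyl carbons. The methoxy oxygen sits directly on the alkene carbon C6, and the ring oxygen O2 sits directly on the alkene carbon C1, so each end of that double bond bears an oxygen.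

No atom enters or leaves, and reactant and product are isomers. Four bonds change, and all four lie within the ring. O2-C9 breaks, and that opens the ring. O2-C1 rises to a double bond. C6-C9 rises to a double bond. C1-C6 drops to a single bond. The methoxy group, the two methyl groups and the hydrogen on C1 stay where they were drawn. What is new in `CO[C:6]([CH:1]=[O:2])=[C:9](C)C` is an open chain with an aldehyde group at C1 and a carbon-carbon double bond between C6 and C9, bearing the methoxy group and the aldehyde carbon at one end and two methyl groups at the other.

B3LYP-D3(BJ)/def2-SVP, gas phase, for energies, geometries and harmonic frequencies alike; in this class one molecule passes through the saddle point, and both barriers count from the reactant at its lowest located minimum. Zero-point energy is what a molecule's vibrations keep at absolute zero; a barrier takes in its change from starting point to saddle point. This reaction's barrier: 27.3 kcal/mol in electronic energy, 25.4 kcal/mol with zero-point energy; the correction is -1.9 kcal/mol. In the 212 reactions counted for this class the median correction is -1.8 kcal/mol, four in five from -2.0 kcal/mol to -1.3 kcal/mol. Taking 1.8 kcal/mol off the electronic barrier of each of these reactions gave the one with zero-point energy to within 0.5 kcal/mol in at least four cases in five: the margin to keep. 27.3 kcal/mol less 1.8 kcal/mol leaves 25.5 kcal/mol; computed: 25.4 kcal/mol; the gap, 0.1 kcal/mol, lies inside the margin.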